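Let us put the two drawings side by side and read them before we ask for a number. The reactant is `C=[C:6]([C:2](C)=O)/[C:9](C)=[CH:5]\N`. C6 carries a terminal methylene end, the acetyl carbon C2, and C9. C9 holds a methyl group and is drawn with a double bond to C5, and C5 carries the amino group. The product is `C=[C:6]=[C:9](C)[C@@H:5](N)[C:2](C)=O`. What has moved? The acetyl group. In the product C2 sits on C5, beside the nitrogen, and C6 has let it go.

So we can name the changes from the drawings alone. C2-C5 forms. C2-C6 breaks. C6-C9 rises to a double bond, which leaves C6 doubly bonded on both sides, to the methylene end and to C9. C9-C5 drops to a single bond, and C5 becomes a stereocentre with four different partners. The four atoms C2, C6, C9 and C5 are the ones that react, and at the transition state they form a ring of four atoms, with C2 travelling across it from one end of the three-carbon chain to the other.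

How high is the barrier for such a shift? Before we look at this case itself, we ask what related reactions give us.

The members of the class share this much: C2-C5 forms, C2-C6 breaks, and C6-C9 and C9-C5 change their bond order, from one reactant molecule, in the RGD1 data set, computed anew at B3LYP-D3(BJ)/def2-SVP. Nothing else is shared by rule. The numbers of the class are counted over 55 of the reactions of this class from the RGD1 data set that we have computed anew, each with a path of our own that joins its two ends.

One convention before we write an energy on the board: energies are given in electronic energy at ωB97M-V/def2-TZVP//B3LYP-D3(BJ)/def2-SVP in the gas phase, unless something else is named, and a barrier is counted from the minimum at the reactant end of the path. As our anchor we take a median barrier of the class of 66.0 kcal/mol in electronic energy above the minimum at the reactant end of the path. Toward the upper end of the spread we find a 90th-percentile barrier of the class of 89.3 kcal/mol. The other side of the ledger reads a median reaction energy of the class of 6.2 kcal/mol in electronic energy.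

Now we turn the card on our own molecule, and the class card's estimate of 65.7 kcal/mol for the barrier in electronic energy above the minimum at the reactant end of the path at ωB97M-V/def2-TZVP//B3LYP-D3(BJ)/def2-SVP in the gas phase, made without this reaction, came out 12.6 kcal/mol too low. How far do we trust a card of this sort in its own right? Beside the estimate we write a mean absolute error of 13.1 kcal/mol for the card's own estimate of the barrier in electronic energy (the median of the other members), each member left out in turn.

Next comes the case itself. For the acetyl shift in our molecule the calculation finds a barrier of 78.3 kcal/mol in electronic energy above the minimum at the reactant end of the path at ωB97M-V/def2-TZVP//B3LYP-D3(BJ)/def2-SVP in the gas phase. From end to end of the path it has a reaction energy of 16.3 kcal/mol in electronic energy between the minima at the two ends of the path at ωB97M-V/def2-TZVP//B3LYP-D3(BJ)/def2-SVP in the gas phase.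

What remains is the geometry of the four-atom ring at the saddle point. Where is C2 on its way from C6 to C5? On the breaking bond the card offers a median C2-C6 length of 1.94 Å at the transition states of the class and a 10th-percentile C2-C6 length of 1.76 Å. On the forming bond it offers a 90th-percentile C2-C5 length of 2.38 Å. Applied to our molecule, the class card's estimate of 1.95 Å for C2-C5 at the transition state, made without this reaction, came out 0.21 Å too short. Likewise, the class card's estimate of 1.94 Å for C2-C6 at the transition state, made without this reaction, came out 0.20 Å too short. In the optimised saddle point itself, C2-C5 at the transition state, 2.16 Å, and C2-C6, 2.14 Å, are about the same.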